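The molecule `[CH2:4]1[C@@H:1]([OH:10])[C@:9]([C@@:3](/[CH:14]=C/C(C)=C/C(=O)O[C@H]2[C@H]3[C@@H]([C@](C2)(O)C)[C@H](O[C@@H]2O[C@@H]([C@H]([C@H](O)[C@H]2O)O)CO)OC=C3)([C:11]([CH2:6]1)([CH3:5])[CH3:15])[OH:12])([OH:7])[CH3:8]` joins a cyclopentane ring to a pyran ring along a shared carbon-carbon bond, and this fused pair carries a sugar ring through an acetal oxygen. An ester on the cyclopentane ring opens into a diene chain bearing a methyl group, and that chain ends through C14 at a separate cyclohexane ring. The source of the energies and structures is OrbMol v2, a neural network potential. The moving part is this cyclohexane ring, C3-C11-C6-C4-C1-C9, with hydroxyl groups on C3, C9 and C1, a methyl group on C9 and a pair of methyl groups on C11. The motion is a cyclohexane ring passing out of its chair. C14 on C3 is equatorial, O12 on C3 is axial, C5 on C11 is axial, C15 on C11 is equatorial, O10 on C1 is equatorial, C8 on C9 is equatorial and O7 on C9 is axial in the starting chair. A chair with an axial group need not be the lower of the ring's two chairs.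

The forecaster found the starting chair unrelaxed, with axial C5 and O7 pressing against each other across the ring and O7 able to reach only the gauche O10 for a hydrogen bond. Leaving the chair, it reasoned, forced eclipsing around C3-C11 and C3-C9, where fully substituted carbons meet, and this held the barrier near the usual ring value despite early relief between C5 and O7. It took C6-C4, carrying only hydrogens, to move first. In the boat-like form it saw that contact gone, with O12 and O7 free to turn gauche and form a hydrogen bond, and the long side chain on C3 contributing little. It therefore placed the end well below the ordinary cost of such a form and the barrier a little under the usual value.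

A chair stands at the start and a boat-like form at the end, and the ring's puckering amplitude goes from 0.57 Å in the chair to 0.56 Å at the saddle point and to 0.72 Å in the boat-like form. The potential approximates ωB97M-V with def2-TZVPD. The group joined through C1-O10 turns as well, and C9-O7 turns as well on the way. The measure is gas-phase electronic energy, from the starting minimum. The path crosses a saddle point 12.7 kcal/mol above the start. The path was followed from one starting conformer. The step ends 8.5 kcal/mol above its start, which leaves 4.2 kcal/mol for the reverse step. The other chair lies beyond this step and was not computed. The forecast of 9.5 kcal/mol for the barrier proved 3.2 kcal/mol too low, and the guess of 3.0 kcal/mol for end minus start lay 5.5 kcal/mol too low.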